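Which groups sit on or next to the reacting atoms? The step is drawn as `COCc1cc[n:9][c:7]([N:6]=[N+:5]=[N-:1])c1>>COCc1cc[n:9]2[c:7](c1)[n:6][n:5][n:1]2`. On the left stands a pyridine ring with its ring nitrogen N9. Beside N9 lies the ring carbon C7, and C7 carries the azide chain of N6, N5 and N1. N9 bears no substituent. Its other ring neighbour is a carbon with a hydrogen, and the other ring neighbour of C7 is also a carbon with a hydrogen. The one further substituent is a methoxymethyl group. Its ring carbon is reached from N9 in three ring bonds, whichever way round the ring one goes. So the methoxymethyl group stands neither on a reacting atom nor on an atom bonded to one.

What does the azide chain look like as drawn? N6 is bonded to C7 and joined by a double bond to N5, and N5 is joined by a double bond to N1. N5 bears a formal positive charge and N1 a formal negative charge. N1 is the open end of the chain, with N5 as its one neighbour.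

What stands on the right? The product has a five-membered ring fused to the six-membered ring of the pyridine. The atoms of the new ring are N9, C7, N6, N5 and N1, so it holds four nitrogens and one carbon. The product is drawn with no formal charges, and the methoxymethyl group stays on its ring carbon. Both sides hold the same atoms, and no hydrogen moves.

As drawn, from left to right, this step is an azide-tetrazole ring closure.

Which bonds change? N9-N1 forms, and this new bond closes the ring between the ring nitrogen and the open end of the chain. C7-N6, drawn single on the left, gains double-bond character. N5-N1, drawn double on the left, becomes a bond of the new ring and goes down in order. No bond breaks.

One saddle point lies on the path between these two structures. How far has N9-N1 come there, and where does that place this step among its like?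

At B3LYP-D3(BJ)/def2-SVP in the gas phase: electronic energies, counted from the minimum at the reactant end of the path; a bond's progress is the share made of its change in Wiberg bond order between the path's two ends. 20.3 kcal/mol is the barrier, +0.9 kcal/mol the reaction energy. The saddle point has N9-N1 at 1.99 Å (bond order 0.44). 36%: so far the forming bond has come at the saddle point; over 382 steps of the class, computed alike, the median is 36%, and the middle eight tenths run from 23% to 39%: this step lies inside that span. Up to a reaction energy of +0.9 kcal/mol, their median, these steps make up the half with the lower reaction energies, with saddle points at a median of 25%; the other half at 38%: in this class the bonds have come less far at the saddle points of the steps with the lower reaction energies; this step is of the half with the lower reaction energies. Its class beside two others computed alike, in the order of their median reaction energies; each gives that median and the median of how far the bonds have come at the saddle points: 149 steps of the kind a 1,3-dipolar cycloaddition of a nitrile imine to an alkyne: -107.9 kcal/mol, 15%; 97 steps of the kind a transfer of two hydrogens from an amine borane to a carbonyl group: -15.3 kcal/mol, 38%; this step's own class, 382 steps: +0.9 kcal/mol, 36%. In this step's class the bonds have come within 13 points of the class's median in eight of ten or more of the steps: so much to allow for on a next step of the class; less far the lower that next step's reaction energy. With the geometries unchanged, a better level, ωB97M-V/def2-TZVP, gives this step a reaction energy of -4.8 kcal/mol. In electronic energy the step is therefore downhill, not uphill. At ωB97M-V/def2-TZVP the median reaction energy for this step's class would be about -5 kcal/mol in place of +0.9 kcal/mol, so over half of the steps counted for it are downhill, not uphill.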